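Let me look at the drawing. The reaction is `C=C[N:3]=[N+:7]=[N-:1].c1coc([C:5]#[CH:9])c1>>C=C[n:3]1[n:7][n:1][cH:9][c:5]1-c1ccco1`. N3 carries the vinyl group. C5 carries the furan ring. C9 carries a hydrogen, and N1 is the open end of the azide. Two bonds must form: N3-C5 and N1-C9. The product ring has five atoms. In that ring, the group on N3 and the furan ring stand on neighbouring atoms.

Now the other member. I swap the vinyl group for an ethyl group and get `CC[N:3]=[N+:7]=[N-:1]`. The alkyne stays as it is. The change sits on N3, an atom that gains a bond.

What should that swap do? The forecaster reasoned that the furan ring would make the alkyne electron-rich. It reasoned that the azide would mainly accept electron density. The forecaster expected the ethyl group to push the azide orbitals up slightly, against that demand. Its methyl end might also bump into the furan ring. The forecaster expected the vinyl group to conjugate with the nitrogen chain and pull the azide orbitals down. That conjugation should also spread the charge along the nitrogens. The forecaster concluded that the vinyl azide would have the lower barrier, by a clear margin that it estimated.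

For the energies, what follows is electronic energy at ωB97M-V/def2-TZVP on geometries from B3LYP-D3(BJ)/def2-SVP in the gas phase, with each barrier counted from the separated molecules, wherever nothing else is named. The direction comes first: the blind forecast that the vinyl member would have the lower barrier does not hold: the barrier in electronic energy above the separated molecules at ωB97M-V/def2-TZVP//B3LYP-D3(BJ)/def2-SVP in the gas phase for the ethyl member, 18.0 kcal/mol, is lower than that for the vinyl member, 19.6 kcal/mol. The blind forecast of 1.5 kcal/mol for the gap by which the vinyl member would lie below the other, both barriers taken in electronic energy above the separated molecules at ωB97M-V/def2-TZVP//B3LYP-D3(BJ)/def2-SVP in the gas phase, came out 3.1 kcal/mol too large. I write down the effect of the swap on N3 plainly: the barrier in electronic energy above the separated molecules at ωB97M-V/def2-TZVP//B3LYP-D3(BJ)/def2-SVP in the gas phase of the ethyl member lies 1.6 kcal/mol below that of the vinyl member.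

Next I go to the transition states. I ask what each new bond has done. The changed atom is N3, and I read its bond to C5 beside N1-C9. For progress along a bond, bond orders are Wiberg bond orders in the IAO basis, at B3LYP-D3(BJ)/def2-SVP. I check the vinyl member: N1-C9 at the transition state of the vinyl member, 2.09 Å, is shorter than N3-C5, 2.26 Å. I check the ethyl member too, and N3-C5 at the transition state of the ethyl member, 2.26 Å, is longer than N1-C9, 2.11 Å. Now I ask about progress in each member. At the transition state of the vinyl member, N1-C9 and N3-C5 are about equally far along, and at the transition state of the ethyl member, N1-C9 and N3-C5 are about equally far along. Across the pair, the two members are about the same in the N3-C5 distance, the N1-C9 distance, the mean share of their change in bond order that the two forming bonds have made and the synchronicity, all at the transition state. Where on the path do they stand? The transition state is early in both members.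

Where does the step end? The reaction energy in electronic energy between the separate, relaxed molecules of the two sides at ωB97M-V/def2-TZVP//B3LYP-D3(BJ)/def2-SVP in the gas phase for the ethyl member, -76.0 kcal/mol, is lower than that for the vinyl member, -71.1 kcal/mol. One check remains on the barriers: the barrier in electronic energy above the separated molecules at B3LYP-D3(BJ)/def2-SVP in the gas phase for the vinyl member, 12.8 kcal/mol, is higher than that for the ethyl member, 11.7 kcal/mol.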